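In compound P, `o1nc(-c2cccc(F)c2)[n:2][c:1]1[C@@H:4]1C[CH2:9][N:6]1[C:8]([c:7]1[cH:5]cccc1F)=[O:3]`, the carbonyl carbon C8 carries a fluorophenyl ring through C7 and is bonded to N6 of an azetidine ring; the ring neighbours of N6 are the unsubstituted methylene C9 and C4, which bears an oxadiazole ring through C1. In compound Q, `c1cc[c:16]([C@H:15]2CC3(C[C@H:13]([c:10]4ccccc4)[N:12]2[C:11](=[O:14])C)SC(=NN3C(C)=O)NC(C)=O)cc1`, the carbonyl carbon C11 carries a methyl group and is bonded to N12 of a piperidine ring; the ring neighbours of N12 are C13 and C15, which bear phenyl rings through C10 and C16. The ring carbon opposite N12 is a spiro centre shared with a thiadiazoline ring that holds acetyl and acetamido groups. Each shows a rotation about the bond from carbon to nitrogen of a tertiary amide. The two sites share a pattern: an acyl carbon on a ring nitrogen, with O3 or O14 on that carbon and two ring carbons on that nitrogen. They part in three places: an aryl ring stands on C8 where a methyl group stands on C11, an azetidine surrounds N6 where a piperidine surrounds N12, and the neighbours of N6 are unequal while those of N12 each hold a phenyl ring. Every bond stays in place throughout, and one drawing serves both ends of each turn. The neural network potential OrbMol v2 gave energies and structures.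

Which neighbour of N6 faces O3 at each end of the turn? In the form it leaves C9 of compound P stands on the side of O3, and in the form it reaches C4 does. The torsion O3-C8-N6-C9 of compound P goes from about -15° in the form it leaves to 55° in the transition structure and to about 150° in the form it reaches. At the transition state the torsion angle O3-C8-N6-C4 of compound P comes to -50°; it is about -145° in the form it leaves and about 10° in the form it reaches. Where do those two carbons stand at the top? At the saddle point C9 and C4 of compound P straddle the carbonyl plane and lean toward O3. How does the moving bond respond? C8-N6 of compound P reads 1.44 Å at the saddle, against 1.36 Å in the form it leaves and 1.35 Å in the form it reaches. What happens at the nitrogen? The sum of the three bond angles at N6 of compound P moves from 346° through about 325° in the transition structure to 352°. Does the bond from the carbonyl carbon to the aryl ring respond too? C8-C7 of compound P moves from 1.50 Å through 1.49 Å at the transition state to 1.50 Å. What do the rings beyond the amide do meanwhile? The group joined through C8-C7 of compound P turns as well, and at the transition state the departure from flat about C8-C7 of compound P comes to about 30°; it is about 50° in the form it leaves and about 40° in the form it reaches. C4-C1 of compound P turns as well on the way, and the dihedral angle N6-C4-C1-N2 of compound P goes from about 115° in the form it leaves to 33° in the transition state and to about -25° in the form it reaches. The measure is gas-phase electronic energy, from the starting minimum. This turn costs a barrier of 14.9 kcal/mol for compound P. A single starting conformer stands behind each barrier. End minus start of compound P comes to 0.9 kcal/mol, and the two count as level. OrbMol v2 stands in for ωB97M-V with def2-TZVPD.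

Compound Q makes its exchange between two phenyl-bearing carbons. C13 and C15 of compound Q trade places: C13 is on the side of O14 in the form it leaves, C15 in the form it reaches. C11-N12 of compound Q is 1.38 Å in the form it leaves, 1.45 Å at the transition state and 1.38 Å in the form it reaches. What do the phenyl rings do? C15-C16 of compound Q turns as well on the way, and the group joined through C13-C10 of compound Q turns as well. The computation shows a barrier of 9.7 kcal/mol for compound Q, and the end of compound Q lies at 0.1 kcal/mol against the start, which counts as level. One saddle point was located for each molecule, and others may exist.

Which barrier is higher? From compound Q to compound P the barrier goes up by 5.2 kcal/mol. The two figures belong to an azetidine amide with an aryl ring on C8 and a piperidine amide with a methyl group on C11. The molecules differ in more than the groups next to the axis.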